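`CC(=O)[C:8]#[N+:1][N-:3]C.C/[CH:5]=[N:9]/C`

Bonds to make and break, for my own notes: C8-N9 and N3-C5 are the new ones in `CC(=O)[C:8]#[N+:1][N-:3]C.C/[CH:5]=[N:9]/C>>CC(=O)[C:8]1=[N:1][N:3](C)[C@@H:5](C)[N:9]1C`. As drawn, from left to right, this step is a 1,3-dipolar cycloaddition of a nitrile imine to an imine.

Left side, two molecules. The nitrile imine `C[N-:3][N+:1]#[C:8]C(C)=O` is built on the chain C8, N1, N3, with a triple bond C8-N1, a formal plus charge on N1 and a formal minus charge on N3. The imine `C/[CH:5]=[N:9]/C` has its double bond between C5 and N9, and it is drawn as the E isomer. Right side, one molecule: `CC(=O)[C:8]1=[N:1][N:3](C)[C@@H:5](C)[N:9]1C`, with no formal charge on any atom and a five-membered ring of C8, N1, N3, C5 and N9.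

Two bonds form. C8-N9 joins the end carbon of the nitrile imine to the imine nitrogen. N3-C5 joins the negatively charged nitrogen to the imine carbon. Nothing bonded on the left is apart on the right, so the drawing has no bond that breaks outright. What the left side gives up is multiple-bond order: C8-N1 is triple on the left and double in the ring, and N9-C5 drops to a single bond.

At the reacting atoms, C8 carries an acetyl group, and N3, C5 and N9 each carry a methyl group. C5 is a stereocentre in the product, drawn as one configuration.

The level is B3LYP-D3(BJ)/def2-SVP in the gas phase, for geometries and harmonic frequencies too; in this class two molecules become one; both reaction energies are differences between the separate, relaxed molecules of the two sides, product side less reactant side. The electronic reaction energy of this step, -63.8 kcal/mol, becomes -58.5 kcal/mol with zero-point energy: the correction amounts to +5.3 kcal/mol. Every vibration keeps some energy even at absolute zero, its zero-point energy; two molecules end as one, so free motion has turned into further vibrations, and the product side holds more zero-point energy. Class aside, over 22,029 computed steps in which two molecules become one, none larger than 28 non-hydrogen atoms, the corrections centre on a median of +4.5 kcal/mol, with four in five between +3.4 kcal/mol and +5.6 kcal/mol; so a step of no known class is estimated by its electronic reaction energy plus 4.5 kcal/mol, with 1.1 kcal/mol as the margin. That margin comes from the classes counted, most of them cycloadditions, and holds less often outside them. Set apart as this class, 49 counted steps show a median correction of +5.3 kcal/mol, with +4.6 kcal/mol to +6.3 kcal/mol for four in five; the step told here stands inside that range. On a further step of the class the estimate of the reaction energy with zero-point energy is its electronic reaction energy plus 5.3 kcal/mol, give or take 1.0 kcal/mol, that range's farthest reach from its median; a margin here is on the correction alone, not on the reaction energy's own accuracy. Here the rule by the count of molecules yields -59.3 kcal/mol and the calculation -58.5 kcal/mol: a gap of 0.8 kcal/mol, inside that rule's margin of 1.1 kcal/mol. The class's rule on this step: -63.8 kcal/mol plus 5.3 kcal/mol gives -58.5 kcal/mol, which is the computed value to the tenth; here the class's rule comes nearer.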